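At the reactant end of the path sits the open-chain diene `C/[CH:6]=[C:9](\C)[CH:5]=[CH2:3]`, with every bond still as drawn. Reading along the chain, C3 is the terminal methylene carbon, doubly bonded to C5. C5 is singly bonded to C9, which carries a methyl group. C9 is doubly bonded to C6, and C6 carries a methyl group of its own and one hydrogen. The product is `C[CH:6]1[CH2:3][CH:5]=[C:9]1C`, a four-membered carbon ring with one double bond in it.

Setting the two drawings side by side shows what has to happen. C6-C3 forms, and this is the only new bond in the step; it joins the two ends of the diene. C9-C6 drops to a single bond. C5-C3 drops to a single bond as well. C9-C5 rises to a double bond. Nothing breaks outright, and both methyl groups stay where they are, one on C6 and one on C9. At the transition state the reacting atoms form a ring of four atoms.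

That leaves several questions. How high is the climb? Where on the path does the top lie? How close have the two chain ends come at that point? Do the four bond changes come in one go or in separate portions?

Two conventions are needed to follow the answers. For the energies, the level is B3LYP-D3(BJ)/def2-SVP in the gas phase and the energies are given in electronic energy, unless something else is named; a barrier is counted from the minimum at the reactant end of the path. For the bonds, by bond order is meant the Wiberg bond order in the IAO basis, by charge the IAO charge.

On the matter of portions, along the path the bonds change in one stage. The thing to watch is then the gap between the two chain ends, C6 and C3, along with the energy at each stop.

The stop to look at is the top of the path, where the new ring bond is the feature of interest: 59% into the stretch of the path in which the bonds change, the electronic energy at B3LYP-D3(BJ)/def2-SVP in the gas phase stands at 40.9 kcal/mol above the minimum at the reactant end of the path; C6-C3 is 2.16 Å long (bond order 0.60). As for its place, judged by how far the bond changes have come, the transition state is central.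

For the height of the climb the computed path has a barrier of 40.9 kcal/mol in electronic energy above the minimum at the reactant end of the path at B3LYP-D3(BJ)/def2-SVP in the gas phase. A single-point energy on the same geometries yields a barrier of 41.2 kcal/mol in electronic energy above the minimum at the reactant end of the path at ωB97M-V/def2-TZVP//B3LYP-D3(BJ)/def2-SVP in the gas phase.

Beyond the top, the thing to look at next is the ring bond close to the product end, and what energy the molecule still carries there. In the calculation, 98% into the stretch of the path in which the bonds change, the electronic energy at B3LYP-D3(BJ)/def2-SVP in the gas phase stands at 22.8 kcal/mol above the minimum at the reactant end of the path; C6-C3 is 1.78 Å long (bond order 0.92).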